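I look at the drawing: `c1(cc2c(cc1)c(NCC[N:2](CCC[CH2:3][Br:6])CC(=O)N(c1ccccc1)c1ccccc1)ccn2)Cl>>c1ccccc1N(C(C[N+:2]1(CCNc2ccnc3c2ccc(Cl)c3)[CH2:3]CCC1)=O)c1ccccc1.[Br-:6]`. The forecaster reasoned that N2 should reach back along its own chain and attack C3 from behind the C3-Br6 bond. It reasoned that two neutral ends would become an ion pair. The forecaster argued that in the gas phase only the attraction within that pair would steady the growing charges. The forecaster judged that this should make the step hard. A ring of five members should cost little entropy, and the chain should reach the carbon. The forecaster thought the tether would keep the angle of attack somewhat short of linear. It reasoned that the neighbouring amide carbonyl group would make N2 a slightly poorer nucleophile. The amine hydrogen on the ethylene arm might help the departing bromide. The forecaster weighed these effects into one figure for the barrier. It expected the C3-Br6 bond to be stretched at the transition state by substantial ionisation. It expected N2-C3 to be clearly longer than its final value. The forecaster thought the tether would hold the nitrogen close, so that bond should be formed to a good extent.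

Now I read the drawing for myself. The step is a ring closure in which an amine drives out bromide from its own chain. In the reactant, N2 carries three carbon arms. One of them is the four-carbon chain that ends in C3 and Br6. Two bonds change: N2-C3 forms and C3-Br6 breaks. The product holds a five-membered ring. Bromide stands apart as an anion. That much is settled, so I move on.

I fix my ground rules: values are gas-phase free energy (298 K, 1 atm, low modes treated after Grimme), measured from the minimum on the reactant side. OrbMol v2 (a neural network potential) gave both energies and geometries.

Height comes next. The calculation gives a 25.3 kcal/mol barrier. The blind guess of 24.0 kcal/mol for the barrier ended up 1.3 kcal/mol too low. The path was traced from a single initial conformer.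

Then the balance between the two sides. I note a 1.1 kcal/mol reaction energy, from one end of the path to the other, with the products still together as an ion pair.

Now I turn to the bonds themselves. One convention comes with them: the bond orders are of Wiberg's kind, computed with GFN2-xTB. The transition state has an N2-C3 bond order of 0.36 in the transition structure and a C3-Br6 bond order of 0.52.

I take the new bond next. In the product I read N2-C3 measuring 1.53 Å at the end of the path. The saddle point gives N2-C3 of length 2.00 Å at the saddle. The forecast of 2.03 Å for N2-C3 turned out 0.03 Å too long.

One bond remains. In the reactant I read C3-Br6 measuring 1.95 Å at the path's start. The computed saddle point shows C3-Br6 of length 2.54 Å at the transition state. The forecast of 2.55 Å for C3-Br6 lay 0.01 Å too long. The potential approximates ωB97M-V/def2-TZVPD. The uphill reaction energy belongs to the gas phase. A polar solvent stabilises the ammonium and bromide ions, and there such a ring closure runs downhill.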